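I start with the bonds in `C/[CH:1]=[CH:7]/[CH2:2][SiH2:4]c1ccccc1>>C[C@H:1]([CH:7]=[CH2:2])[SiH2:4]c1ccccc1`: Si4-C1 has to form and Si4-C2 has to break. The step drawn here, read from left to right, is a 1,3-silyl shift of an allylsilane.

I read the left side. Silicon carries a phenyl group and two hydrogens, and it is attached to C2, the methylene end of the chain. C2 is joined to C7, C7 is double-bonded to C1, and C1 bears the methyl group. On the right side, silicon is attached to C1. C1 now carries silicon, the methyl group, C7 and one hydrogen, so it is a stereocentre as drawn. C2-C7 rises to a double bond. C7-C1 drops to a single bond. The phenyl group and the two hydrogens stay on silicon.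

That settles the atoms. I take the structures from one optimisation: the saddle point and the minima on both sides were optimised at B3LYP-D3(BJ)/def2-SVP in gas phase. Every other level here is a single point on those geometries.

Three questions are open. How high is the saddle point above the reactant? How far does that number differ from level to level? How far apart in energy are the two sides?

Now I need an energy, and a convention comes with it: the level is B3LYP-D3(BJ)/def2-SVP in the gas phase and the energies are given in electronic energy, unless something else is named; a barrier is counted from the reactant at its lowest located minimum. The step faces a 48.7 kcal/mol barrier in electronic energy above the reactant at its lowest located minimum at B3LYP-D3(BJ)/def2-SVP in the gas phase.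

I keep the geometries and go through the other levels one at a time. Two of them share a functional and differ in basis set, so I take those as a pair. The first of the pair gives a 45.9 kcal/mol barrier in electronic energy above the reactant at its lowest located minimum at M06-2X/6-31G(d)//B3LYP-D3(BJ)/def2-SVP in the gas phase. The second of the pair gives a 46.1 kcal/mol barrier in electronic energy above the reactant at its lowest located minimum at M06-2X/6-311+G(d,p)//B3LYP-D3(BJ)/def2-SVP in the gas phase. The remaining single point brings a 49.4 kcal/mol barrier in electronic energy above the reactant at its lowest located minimum at ωB97X-D/def2-SVP//B3LYP-D3(BJ)/def2-SVP in the gas phase.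

Now the two sides of the reaction, with the saddle point left out. I begin again from the optimised minima, which give a 3.8 kcal/mol reaction energy in electronic energy between the separate, relaxed molecules of the two sides at B3LYP-D3(BJ)/def2-SVP in the gas phase. The first of the pair comes to a 3.4 kcal/mol reaction energy in electronic energy between the separate, relaxed molecules of the two sides at M06-2X/6-31G(d)//B3LYP-D3(BJ)/def2-SVP in the gas phase. The second comes to a 3.0 kcal/mol reaction energy in electronic energy between the separate, relaxed molecules of the two sides at M06-2X/6-311+G(d,p)//B3LYP-D3(BJ)/def2-SVP in the gas phase. The remaining single point comes to a 3.8 kcal/mol reaction energy in electronic energy between the separate, relaxed molecules of the two sides at ωB97X-D/def2-SVP//B3LYP-D3(BJ)/def2-SVP in the gas phase.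

One thing is left: each barrier beside the one from the geometry's own level, in the same order. I take the pair in turn. Set against B3LYP-D3(BJ)/def2-SVP, M06-2X/6-31G(d)//B3LYP-D3(BJ)/def2-SVP lowers the barrier, counted from the reactant at its lowest located minimum, by 2.8 kcal/mol, both in electronic energy in the gas phase. Then the second of the pair: set against B3LYP-D3(BJ)/def2-SVP, M06-2X/6-311+G(d,p)//B3LYP-D3(BJ)/def2-SVP lowers the barrier, counted from the reactant at its lowest located minimum, by 2.6 kcal/mol, both in electronic energy in the gas phase. And for the remaining single point, set against B3LYP-D3(BJ)/def2-SVP, ωB97X-D/def2-SVP//B3LYP-D3(BJ)/def2-SVP moves the barrier, counted from the reactant at its lowest located minimum, by 0.7 kcal/mol, which counts as about the same, both in electronic energy in the gas phase.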